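`FC(F)(F)O[C:9]1=[CH:3][CH2:5]S[CH2:7]1`

Start from the drawing alone. The ring has five members: C9, C3, C5, sulfur and C7. The trifluoromethoxy group stands on C9, joined through its oxygen. C9 carries a double bond to C3 and a single bond to C7. C5 is bonded to C3 and to sulfur, and it carries H5. C7 is bonded to C9 and to sulfur, and it carries H7. The substituted carbon C9 therefore lies next to C7 and two bonds away from C5. The reaction as drawn is `FC(F)(F)O[C:9]1=[CH:3][CH2:5]S[CH2:7]1>>FC(F)(F)O[c:9]1[cH:3][cH:5]s[cH:7]1.[H][H]`. The step drawn here, read from left to right, is a loss of dihydrogen from a five-membered ring (a 1,4-elimination across the ring). H5-C5 and C7-H7 break, and H5-H7 forms.

What could one expect from these structures? The forecaster reasoned that the carbon chain and the new bond would share one cyclic array of electrons. It expected both carbon-hydrogen bonds to loosen in a single pericyclic event while the bond between the hydrogens built. The forecaster argued that a stepwise route would need a radical pair or strongly polarized carbons, which the ring should not offer. The forecaster judged the two reacting carbons nearly equivalent, so the two carbon-hydrogen bonds should break in step. The forecaster judged the trifluoromethoxy group too remote to set them apart. The forecaster reasoned that the two hydrogens would have to come close while the ring held their carbons apart; it expected the new ring to repay only part of that cost. It guessed a figure for the barrier from this. It expected a transition state roughly midway along the path, reached in a single smooth stage.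

Now the terms of the numbers. Unless something else is named, an energy here is an electronic energy at B3LYP-D3(BJ)/def2-SVP in the gas phase and a barrier is counted from the minimum at the reactant end of the path. Charges are IAO charges and bond orders are Wiberg bond orders in the IAO basis.

Where on the path does the transition state stand? 36% of the stretch of the path in which the bonds change lies before the transition state. How high is it? The calculation finds a 64.9 kcal/mol barrier in electronic energy above the minimum at the reactant end of the path at ωB97M-V/def2-TZVP//B3LYP-D3(BJ)/def2-SVP in the gas phase. On the path itself it gives a 61.5 kcal/mol barrier in electronic energy above the minimum at the reactant end of the path at B3LYP-D3(BJ)/def2-SVP in the gas phase. The blind forecast of 48.0 kcal/mol for the barrier in electronic energy above the minimum at the reactant end of the path at B3LYP-D3(BJ)/def2-SVP in the gas phase was 13.5 kcal/mol too low. The blind forecast that the path would run in one stage holds: the path has a single stage. As for the place of the saddle point, the blind forecast that the transition state would be central holds: at the transition state the three forming and breaking bonds stand, on average, at 50% of their change in bond order; under 40% counts as early and over 60% as late, so it is central; the per cent of the stretch measures something else, the place on the way.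

Do C7-H7 and H5-C5 keep pace with each other? Along the path C7-H7 and H5-C5 change together. Turning to the sequence of the two bonds, the blind forecast that the two bonds would change together along the path is left without a verdict here.

Is H5-H7 a real bond yet, once the saddle point is passed? 52% into the stretch of the path in which the bonds change, the electronic energy at B3LYP-D3(BJ)/def2-SVP in the gas phase stands at 57.7 kcal/mol above the minimum at the reactant end of the path; H5-H7 is 0.88 Å long (bond order 0.68), H5-C5 is 1.70 Å long (0.24), C7-H7 is 1.71 Å long (0.24). And what remains of H5-C5 and C7-H7 further on? 99% into that stretch the energy stands at 36.0 kcal/mol; H5-H7 is 0.77 Å long (bond order 0.93), H5-C5 is 2.15 Å long (0.04), C7-H7 is 2.14 Å long (0.04). The path goes on beyond the point at 99% of that stretch: the energy there is still 20.1 kcal/mol above the minimum at the product end of the path. For the whole step the calculation reports a reaction energy that comes to 15.9 kcal/mol in electronic energy between the minima at the two ends of the path at B3LYP-D3(BJ)/def2-SVP in the gas phase.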